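Two bonds concern you in this step, `[nH]1cc(cn1)-c1cc[n:3]cc1COc1cnc(cc1C=O)OC.C=C[CH2:7][Br:8]>>c1c(c(OCc2c(-c3c[nH]nc3)cc[n+:3](c2)[CH2:7]C=C)cnc1OC)C=O.[Br-:8]`: N3-C7 forms and C7-Br8 breaks. In kind, the step is a halide displacement at carbon by a pyridine-type nitrogen.

What sits around the reacting atoms? Look at N3 first. It is a ring nitrogen, and each of its two ring neighbours carries one hydrogen. One ring atom beyond one of those neighbours stands the carbon with the ether arm, and the carbon across the ring from N3 bears a pyrazole ring. Now look at C7. It is a methylene carbon, bonded to Br8 and to a vinyl group. On the product side, N3 carries a formal positive charge and Br8 stands alone as bromide.

So you have some questions to put to the calculation. How long are the two bonds at the saddle point? How much of each bond is present there? Which partner gives charge? And how high does the barrier lie?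

Begin with the bond that has to break. The calculation returns C7-Br8 at 1.96 Å at the path's start. For the new bond, the reference is N3-C7 measuring 1.49 Å at the path's product end. Now set the saddle point beside those two pictures. The optimised structure has 1.91 Å for N3-C7 and 2.60 Å for C7-Br8 at the saddle.

For the next numbers, GFN2-xTB provided both the charges and the Wiberg bond orders. What do the two bonds look like in those terms? You read N3-C7 with a bond order of 0.39 at the transition state and C7-Br8 with a bond order of 0.40. And what angle do N3, C7 and Br8 make? Here you find an angle N3-C7-Br8 of 165° in the transition state.

Which way has charge moved between the partners? In the calculation, the substrate has given up charge at the transition state, and the allyl bromide has taken up charge at the saddle point.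

That leaves the energy. The source of both geometries and energies is OrbMol v2 (a neural network potential). The zero is the complex of both partners, with gas-phase electronic energy, if nothing else is said. So how high is it? For this step, the calculation arrives at a barrier that comes to 34.1 kcal/mol. The path was followed from a single initial conformer. The potential imitates ωB97M-V/def2-TZVPD.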